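Exam question: for the step `C1CC1[C:1]#[CH:7].Cl[B:2](Cl)[Cl:8]>>Cl[B:2](Cl)/[C:1](C1CC1)=[CH:7]\[Cl:8]`, follow the reaction along its path from the reactant end to the product end, and say where the transition state lies and how the bonds change in sequence.

Answer: At the reactant end of the path stand the two partners, `C1CC1[C:1]#[CH:7]` and `Cl[B:2](Cl)[Cl:8]`. The alkyne carries a three-membered carbon ring. That ring is bonded to C1, and C7 carries one hydrogen. C1 and C7 share the triple bond. In the other partner, boron B2 holds three chlorine atoms, and Cl8 is the one that moves. The drawn product is `Cl[B:2](Cl)/[C:1](C1CC1)=[CH:7]\[Cl:8]`. Reading the two sides against each other, B2 keeps two of its chlorine atoms and has C1 as a new neighbour, while Cl8 now stands on C7. So C1-B2 forms, C7-Cl8 forms and B2-Cl8 breaks: two bonds form and one breaks. C1-C7 is drawn triple on the left and double on the right. The step drawn here, read from left to right, is a haloboration of an alkyne, boron and the halogen adding to one side over four centres.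

The path now needs numbers, and the convention comes here: here the level is B3LYP-D3(BJ)/def2-SVP in the gas phase, energies are told in electronic energy and a barrier is measured from the complex of the two partners, save where something else is named. For the bonds, by bond order is meant the Wiberg bond order in the IAO basis.

Look at C1 and B2, then at C7 and Cl8, and then at B2 and Cl8: the point at 25% of the stretch of the path in which the bonds change has an electronic energy at B3LYP-D3(BJ)/def2-SVP in the gas phase of 17.3 kcal/mol above the complex of the two partners, with 1.98 Å for C1-B2 (bond order 0.37), 2.66 Å for C7-Cl8 (0.03), 1.84 Å for B2-Cl8 (0.97).

Where does the transition state lie? At the transition state the three forming and breaking bonds stand, on average, at 40% of their change in bond order; under 40% counts as early and over 60% as late, so it is central; the per cent of the stretch measures something else, the place on the way. How high does it stand? The calculation gives a 20.0 kcal/mol barrier above the complex of the two partners, in electronic energy at B3LYP-D3(BJ)/def2-SVP in the gas phase. Beside it stands a 21.9 kcal/mol barrier above the complex of the two partners, in electronic energy at ωB97M-V/def2-TZVP//B3LYP-D3(BJ)/def2-SVP in the gas phase.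

Which of the two new bonds, C1-B2 or C7-Cl8, has come further at the transition state? At the transition state, C7-Cl8 is less advanced than C1-B2. And how does B2-Cl8, the bond that breaks, stand against C1-B2 at that point? At the transition state, C1-B2 is further along than B2-Cl8.

Do the bonds change together or one after the other? Along the path C7-Cl8 lags behind C1-B2, and along the path B2-Cl8 lags behind C1-B2. At what places on the stretch do the three bonds reach the middle of their change? C1-B2 reaches half of its change at 31% of the stretch of the path in which the bonds change, C7-Cl8 reaches half of its change at 53% of that stretch, and B2-Cl8 reaches half of its change at 58% of that stretch. Along the path the bonds change in one stage.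

Now look again at the same atoms, C7, Cl8, B2 and C1: the point at 76% of the stretch of the path in which the bonds change has an electronic energy at B3LYP-D3(BJ)/def2-SVP in the gas phase of 4.4 kcal/mol above the complex of the two partners, with 1.57 Å for C1-B2 (bond order 0.91), 1.88 Å for C7-Cl8 (0.90), 2.25 Å for B2-Cl8 (0.38). At 76% of that stretch the path is not yet at its end: the energy there lies 16.7 kcal/mol above the minimum at the product end of the path. The step comes with a reaction energy that comes to -12.3 kcal/mol between the minima at the two ends of the path, in electronic energy at B3LYP-D3(BJ)/def2-SVP in the gas phase.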